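`C[C@@:8]1(c2ccncc2)[CH:3]=[CH:2][O:1]1>>C/[C:8](c1ccncc1)=[CH:3]/[CH:2]=[O:1]`

`C[C@@:8]1(c2c(F)c(F)c(F)c(F)c2F)[CH:3]=[CH:2][O:1]1>>C/[C:8](c1c(F)c(F)c(F)c(F)c1F)=[CH:3]/[CH:2]=[O:1]`

The pair shown is made of two reactions of a single class: from left to right as drawn, a four-electron ring opening of a 2H-oxete each time.

Both reactions start from the same core: a ring of four atoms, O1, C2, C3 and C8, with a double bond between C2 and C3 and single bonds around the rest of the ring. Within this ring, C8 is bonded to O1 and C3; outside it, C8 carries a methyl group and an aryl group. On the right-hand side of each reaction, the same four atoms form an open chain that runs from O1 through C2 and C3 to C8. O1-C8 breaks, and the ring is gone. O1-C2 rises to a double bond, giving a carbonyl group at the oxygen end of the chain. C3-C8 rises to a double bond, and C2-C3 drops to a single bond. The one group changed from one reaction to the other is the aryl group. In the 4-pyridyl member it is a six-membered ring holding one nitrogen atom, opposite the ring carbon attached to C8. In the pentafluorophenyl member it is a six-membered carbon ring with a fluorine atom on each of its five free positions. On both sides of each reaction this group sits directly on C8, an atom whose bonds change.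

Neither the kind of energy nor the level changes: each number is an electronic reaction energy at B3LYP-D3(BJ)/def2-SVP; two reaction energies within 1.0 kcal/mol of each other are too close to call; otherwise the more negative one is named as the lower; either member's reaction energy is a difference between the reactant and the product, each at its lowest located minimum: right-hand side less left-hand side; the four numbers rest on the structures optimised in the gas phase. The reaction energies in the gas phase are -27.7 kcal/mol (the 4-pyridyl member) and -29.2 kcal/mol (the pentafluorophenyl member); the two differ by 1.5 kcal/mol, with the pentafluorophenyl member the lower. In a conductor-like polarizable continuum model of acetonitrile, -29.7 kcal/mol is computed as the reaction energy of the 4-pyridyl member, -31.0 kcal/mol as that of the pentafluorophenyl member; the difference comes to 1.3 kcal/mol, and the lower value belongs to the pentafluorophenyl member. The difference, the pentafluorophenyl member's reaction energy less the 4-pyridyl member's, is itself a reaction energy: that of a formal exchange, the pentafluorophenyl member's reaction run forwards and the 4-pyridyl member's run backwards. Putting the conductor-like model of acetonitrile in place of the gas phase shifts the 4-pyridyl member's reaction energy by -2.0 kcal/mol and the pentafluorophenyl member's by -1.8 kcal/mol; the difference was -1.5 kcal/mol and becomes -1.3 kcal/mol: a change of 0.2 kcal/mol. From 264 reactions of this class 368 pairs were formed and counted: the median sizes are 1.0 kcal/mol for the shift of a reaction energy and 0.6 kcal/mol for the change of a difference; in eight pairs out of ten the change stays at 1.1 kcal/mol or less; a lower member can be named in the gas phase in 303 pairs: in the conductor-like model of acetonitrile the same member is lower in 289, the other in none, and the call is too close in 14; this pair is part of that count. If the pair is a new one of this class, no correction is applied: the difference in the gas phase is taken over in the conductor-like model of acetonitrile, and eight times out of ten that misses by 1.1 kcal/mol or less; in 289 of the 303 ranked pairs the lower member stays the same; the 0.6 kcal/mol of a difference compares with 1.0 kcal/mol for a reaction energy on its own: larger, though not double; what is measured is the change of medium, not the error of the continuum model. Carried over unchanged, this pair's difference would be off by 0.2 kcal/mol, within the 1.1 kcal/mol allowed; the ranking is the same both times: the pentafluorophenyl member lies lower in the gas phase and in the conductor-like model of acetonitrile.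

How often such an estimate holds was counted on some computed cases of the class; for further cases it may hold less often.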